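What does this step do at its reacting atoms, and what barrier does the calculation give for it? In `C=[C-:1][N@H+:4](C(C)(C)N)[CH:9]=C>>C=[C:1]([CH:9]=C)[NH:4]C(C)(C)N`, C1 bears the formal negative charge and a double bond to a terminal methylene, and it is bonded to N4, which bears the formal positive charge. What changes in this step is this: a carbon-carbon bond forms and a carbon-nitrogen bond breaks; the class of this step holds steps that start from one molecule, taken from a public data set and computed anew, that share one pattern of such changes with it. The sorting looks at the changing bonds and at which of them share an atom, at nothing beyond in the molecule; the members hold up to 10 non-hydrogen atoms. Beside C1, nitrogen N4 holds one hydrogen, the vinyl carbon C9, and a saturated carbon that carries two methyl groups and an amino group. C9 bears one hydrogen and a double bond to its own terminal methylene. The reactant is an open chain, neutral overall, with its two opposite formal charges on the neighbouring atoms C1 and N4. Both C1 and C9 are attached to N4, which stands between the two carbons of the bond to be made. The bond N4-C9 breaks and C1-C9 forms in the same step. The new bond C1-C9 joins the two carbon-carbon double bonds of the product `C=[CH:9][C:1](=C)[NH:4]C(C)(C)N`, where C1 bears no formal charge and N4 is an uncharged secondary amine nitrogen. In this class one molecule passes through the saddle point; its barriers here are measured from the minimum at the reactant end of the path, at B3LYP-D3(BJ)/def2-SVP, gas phase, on that level's own geometries and harmonic frequencies. No vibration is ever at rest; what all of them keep at absolute zero is the zero-point energy, and its change enters the barrier. This step's barrier goes from 26.4 kcal/mol in electronic energy to 25.2 kcal/mol with zero-point energy: by -1.2 kcal/mol. 135 steps counted for the class: a median correction of -1.7 kcal/mol, four in five between -2.8 kcal/mol and -1.0 kcal/mol; this step's correction lies inside that range. The rule to carry over: electronic barrier less 1.7 kcal/mol gives the barrier with zero-point energy, within 1.1 kcal/mol for at least four in five counted steps. The rule's answer for this step is 24.7 kcal/mol, the calculated barrier 25.2 kcal/mol; they part by 0.5 kcal/mol: inside the margin.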